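A: The step as drawn is `C=C(c1ccncc1)/[CH:1]=[CH:4]\[CH:2]=[CH:6]/[CH3:8]>>C=C(c1ccncc1)[CH2:1]/[CH:4]=[CH:2]\[CH:6]=[CH2:8]`. C8 is the methyl end of the chain, and C1 stands next to the carbon that bears the pyridine ring and a methylene end.

B: Which bonds must change?

A: H8-C8 breaks and H8-C1 forms. C8-C6 rises to a double bond, C2-C4 rises to a double bond, C6-C2 drops to a single bond and C4-C1 drops to a single bond.

B: What kind of step is that?

A: As drawn, from left to right, this step is a [1,5]-sigmatropic hydrogen shift.

B: What was forecast from the structures alone?

A: The forecaster mistakenly reasoned that the two cis double bonds would keep C8 near C1, when of the two only the cis C6-C2 bond helps C8 reach C1. It reasoned that the vinyl group bearing the pyridine ring should spread the charge and radical character of the transition state. The forecaster expected this to shave the barrier relative to a bare chain.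

B: And the end point?

A: The forecaster reasoned that a saturated C1 would cut the pyridine-bearing vinyl unit off from the new diene. It thought the terminal double bond at C6-C8 would be less stable than the internal double bond of the reactant. The forecaster concluded that the step should be uphill.

B: How high is the climb?

A: Unless the sentence names something else, read every energy as electronic energy at ωB97M-V/def2-TZVP on geometries from B3LYP-D3(BJ)/def2-SVP in the gas phase and every barrier as measured from the reactant at its lowest located minimum. The calculation gives a 39.8 kcal/mol barrier at ωB97M-V/def2-TZVP//B3LYP-D3(BJ)/def2-SVP in the gas phase, in electronic energy, above the reactant at its lowest located minimum. The blind forecast of 34.0 kcal/mol for the barrier in electronic energy above the reactant at its lowest located minimum at ωB97M-V/def2-TZVP//B3LYP-D3(BJ)/def2-SVP in the gas phase lies 5.8 kcal/mol under the calculated value.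

B: What happens beyond the bare electronic energy?

A: Next comes a 36.9 kcal/mol barrier at ωB97M-V/def2-TZVP//B3LYP-D3(BJ)/def2-SVP in the gas phase, in electronic energy with zero-point energy, above the reactant at its lowest located minimum. Then stands a 36.1 kcal/mol barrier at ωB97M-V/def2-TZVP//B3LYP-D3(BJ)/def2-SVP in the gas phase, in enthalpy, above the reactant at its lowest located minimum.

B: And the free energy?

A: Its first value is a 38.4 kcal/mol barrier at ωB97M-V/def2-TZVP//B3LYP-D3(BJ)/def2-SVP in the gas phase, in free energy (harmonic, 1 atm), above the reactant at its lowest located minimum. Reworking the low modes leaves a 38.0 kcal/mol barrier at ωB97M-V/def2-TZVP//B3LYP-D3(BJ)/def2-SVP in the gas phase, in free energy (low modes after Grimme, 1 atm), above the reactant at its lowest located minimum.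

B: What about the standard state?

A: The standard state of a dissolved species is a chosen reference concentration, where a gas uses a reference pressure. Moving to that reference gives a 38.4 kcal/mol barrier at ωB97M-V/def2-TZVP//B3LYP-D3(BJ)/def2-SVP in the gas phase, in free energy (harmonic, 1 M), above the reactant at its lowest located minimum and a 38.0 kcal/mol barrier at ωB97M-V/def2-TZVP//B3LYP-D3(BJ)/def2-SVP in the gas phase, in free energy (low modes after Grimme, 1 M), above the reactant at its lowest located minimum.

B: Now keep the structures and vary the method.

A: Keeping the structures of the saddle point and of the minima on both sides as B3LYP-D3(BJ)/def2-SVP gave them, the barrier in electronic energy above the reactant at its lowest located minimum in the gas phase is 37.7 kcal/mol at B3LYP-D3(BJ)/def2-SVP, 41.1 kcal/mol at B3LYP/6-31G(d), 39.5 kcal/mol at M06-2X/6-311+G(d,p), 36.6 kcal/mol at PBE0-D3(BJ)/def2-TZVP and 39.8 kcal/mol at ωB97M-V/def2-TZVP.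

B: Counted against the level of the geometry?

A: In electronic energy in the gas phase, the change from B3LYP-D3(BJ)/def2-SVP to B3LYP/6-31G(d)//B3LYP-D3(BJ)/def2-SVP raises the barrier, counted from the reactant at its lowest located minimum, by 3.4 kcal/mol. Also, in electronic energy in the gas phase, the change from B3LYP-D3(BJ)/def2-SVP to M06-2X/6-311+G(d,p)//B3LYP-D3(BJ)/def2-SVP raises the barrier, counted from the reactant at its lowest located minimum, by 1.8 kcal/mol. Then, in electronic energy in the gas phase, the change from B3LYP-D3(BJ)/def2-SVP to PBE0-D3(BJ)/def2-TZVP//B3LYP-D3(BJ)/def2-SVP lowers the barrier, counted from the reactant at its lowest located minimum, by 1.1 kcal/mol.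

B: And a continuum solvent?

A: Going from the gas phase to a conductor-like polarizable continuum model of acetonitrile at B3LYP-D3(BJ)/def2-SVP, in electronic energy, moves the barrier, counted from the reactant at its lowest located minimum, by 0.3 kcal/mol: the two values count as about the same. Next, going from the gas phase to the SMD (solvation model based on density) continuum model of acetonitrile at B3LYP-D3(BJ)/def2-SVP, in electronic energy, moves the barrier, counted from the reactant at its lowest located minimum, by 0.4 kcal/mol: the two values count as about the same. For the other solvent, going from the gas phase to a conductor-like polarizable continuum model of toluene at B3LYP-D3(BJ)/def2-SVP, in electronic energy, moves the barrier, counted from the reactant at its lowest located minimum, by 0.2 kcal/mol: the two values count as about the same. Finally, going from the gas phase to the SMD (solvation model based on density) continuum model of toluene at B3LYP-D3(BJ)/def2-SVP, in electronic energy, moves the barrier, counted from the reactant at its lowest located minimum, by 0.2 kcal/mol: the two values count as about the same.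

B: Where does the step lead?

A: The path ends with a reaction energy of 2.3 kcal/mol at ωB97M-V/def2-TZVP//B3LYP-D3(BJ)/def2-SVP in the gas phase, in electronic energy, between the minima at the two ends of the path. The blind forecast of 5.0 kcal/mol for the reaction energy in electronic energy between the reactant and the product, each at its lowest located minimum at ωB97M-V/def2-TZVP//B3LYP-D3(BJ)/def2-SVP in the gas phase lies 2.7 kcal/mol over the calculated value.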